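`O=c1o[cH:3][c:4](-c2ccccc2)[cH:8][cH:7]1.FC(F)[C:1]#[CH:5]>>O=C1O[C@@H:3]2[C:4](c3ccccc3)=[CH:8][C@H:7]1[C:1](C(F)F)=[CH:5]2`

`O=c1o[cH:3][c:4](-c2ccccc2)[cH:8][cH:7]1.[CH:1]#[CH:5]>>O=C1O[C@H:3]2[C:4](c3ccccc3)=[CH:8][C@@H:7]1[CH:1]=[CH:5]2`

One class holds both reactions shown: taken from left to right as drawn, either one is a Diels-Alder reaction of a 2-pyrone with an alkyne.

The difluoromethyl member and the hydrogen member have the same pyrone on the left-hand side: a six-membered ring with C3 on the ring oxygen, a phenyl group on C4, then C8, and C7 on the carbonyl carbon. Each pairs this ring with an alkyne whose triple bond joins C1 and C5, and C5 carries a hydrogen in both. The right-hand side of each is a single bridged lactone. C3 and C7 are its bridgeheads, linked by three two-atom bridges: C4 and C8, C5 and C1, and the ring oxygen with the carbonyl carbon. In both members, C7-C1 forms and C3-C5 forms, and these are the two new bonds of the right-hand side. No link between atoms is lost outright. As drawn, the C1-C5 triple bond drops to a double bond, C4-C3 and C7-C8 each drop to a single bond, and C8-C4 rises to a double bond. The one group that changes stands on C1: a difluoromethyl group in the difluoromethyl member, a hydrogen atom in the hydrogen member. On the left-hand side it sits directly on this alkyne carbon. On the right-hand side it sits on the same atom, now a carbon of the C1-C5 double bond and bonded to the bridgehead C7.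

Neither the kind of energy nor the medium changes: each number is an electronic reaction energy in the gas phase; which member has the lower, that is the more negative, reaction energy is said only for differences above 1.0 kcal/mol; right-hand side less left-hand side, taken between the separate, relaxed molecules of the two sides: that is either member's reaction energy; reactants and products keep the structures optimised at B3LYP-D3(BJ)/def2-SVP, at whichever level their energy is computed. The reaction energies at M06-2X/def2-TZVP are -41.7 kcal/mol (the difluoromethyl member) and -37.7 kcal/mol (the hydrogen member): a difference of 4.0 kcal/mol, and the difluoromethyl member lies lower. The difluoromethyl member has a reaction energy of -46.2 kcal/mol at ωB97M-V/def2-TZVP, the hydrogen member one of -41.7 kcal/mol: the difluoromethyl member is lower in reaction energy by 4.5 kcal/mol. Run the hydrogen member's reaction forwards and the difluoromethyl member's backwards, on paper: the energy of that exchange is the hydrogen member's reaction energy less the difluoromethyl member's. The step from M06-2X/def2-TZVP to ωB97M-V/def2-TZVP changes the reaction energy of the difluoromethyl member by -4.5 kcal/mol and that of the hydrogen member by -4.0 kcal/mol; the difference was +4.0 kcal/mol and becomes +4.5 kcal/mol: a change of 0.5 kcal/mol. From 320 reactions of this class 550 pairs were formed and counted: a reaction energy shifts by 4.8 kcal/mol in the median, a difference by 0.5 kcal/mol (sizes only); eight in ten differences change by 0.8 kcal/mol at most; a lower member can be named at M06-2X/def2-TZVP in 435 pairs: at ωB97M-V/def2-TZVP the same member is lower in 402, the other in none, and the call is too close in 33; this pair was itself counted for the class. On a further pair from this class, estimate the difference at ωB97M-V/def2-TZVP by the one at M06-2X/def2-TZVP; eight times out of ten the two lie within 0.8 kcal/mol; the ranking is kept in 402 of 435 ranked pairs; for a single reaction energy the median shift is 4.8 kcal/mol: at least twice a difference's 0.5 kcal/mol; agreement between the two settings is counted; the accuracy of either level is a separate matter. For this pair the rule is off by 0.5 kcal/mol, a miss within the 0.8 kcal/mol that covers eight pairs in ten; the difluoromethyl member stays the lower member, at M06-2X/def2-TZVP and at ωB97M-V/def2-TZVP.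

How often such an estimate holds was counted on some computed cases of the class; for further cases it may hold less often.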